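How high is the barrier for this ring to leave its chair? A full answer begins with the drawing: `CN[C@@H](C)[C@]1(O)CC[C@@H](N)[C@@H](O[C@H]2[C@H](O)[C@@H]([O:12][C@@H:2]3[C@H:1]([OH:5])[C@@H:4]([NH:11]C)[C@@:8]([CH3:3])([OH:10])[CH2:6][O:9]3)[C@H](N)C[C@@H]2N)O1`. The moving part is the ring running through C2, C1, C4, C8 and C6, then through O9 and back to C2. The step is a tetrahydropyran ring moving out of its chair. Reading round that ring, C2 carries O12, the link to the neighbouring ring, C1 carries hydroxyl O5, C4 carries methylamino N11, and C8 carries both methyl C3 and hydroxyl O10, while C6 is a methylene joined to O9. Behind both energies and geometries stands a neural network potential named OrbMol v2. In the chair, O12 on C2 is axial, O5 on C1 is equatorial, N11 on C4 is equatorial, C3 on C8 is equatorial and O10 on C8 is axial.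

The forecaster saw a ring of this kind as an ordinary case and took the familiar path from chair to twist, over a half-chair-like barrier, as its baseline. It judged the starting chair well suited to the ring, with hydroxyl O5, methylamino N11 and methyl C3 equatorial and only hydroxyl O10 and O12 axial, and it noted that O12 drew extra stabilisation from its alignment with a lone pair on O9, some of which was lost as the torsion about C2-O9 changed. Twisting, it reasoned, pushed some equatorial groups toward pseudoaxial positions and eclipsed neighbours around C1-C4 and C4-C8, while the fully substituted C8 and the large group on O12 added further strain. In the gas phase it gave weight to the chain of hydrogen bonds running from O5 through N11 to O10, which favoured the gauche arrangements of the chair and was stretched at the barrier, raising it a little. The twist form, it thought, partly rebuilt these contacts as vicinal torsions tightened, and perhaps found a new contact between the ring hydroxyls and the neighbouring aminocyclitol, softening the final cost without cancelling the penalty. It therefore forecast a barrier a little above the plain ring value and an end point moderately above the start.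

The calculation then gives its answer. The two minima are a chair and a boat-like form. The potential imitates ωB97M-V/def2-TZVPD. The group joined through C8-O10 turns as well. The scale is gas-phase electronic energy, from the first minimum. The path from the chair crosses a saddle point 9.7 kcal/mol above the start. The barrier rests on one starting conformer. On the barrier the forecaster gave 10.5 kcal/mol, which is 0.8 kcal/mol too high. The second minimum sits 5.0 kcal/mol above the first. On end minus start the forecaster named 6.0 kcal/mol, which is 1.0 kcal/mol too high. The ring's puckering amplitude reads 0.55 Å in the transition structure, against 0.57 Å in the chair and 0.73 Å in the boat-like form. The boat-like form then faces a return barrier of 4.7 kcal/mol. A chair with an axial group need not be the lower of the ring's two chairs. This is the first leg of a ring inversion; the way on to the other chair was not computed.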